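`C[C:8](C)=[CH2:7].N[NH:1][CH2:4]O`

Two methyl groups sit on C8 of isobutene, whose other alkene carbon, C7, is a methylene end, and in the partner, hydroxymethylhydrazine, an amino group sits on N1 and a hydroxyl group on C4, in the reaction drawn as `C[C:8](C)=[CH2:7].N[NH:1][CH2:4]O>>C[CH:8](C)[CH3:7].N/[N:1]=[CH:4]\O`. A class here gathers steps in which the same bonds change; in this step two carbon-hydrogen bonds form, a carbon-hydrogen bond breaks, a hydrogen-nitrogen bond breaks, a carbon-nitrogen single bond becomes a double bond and a carbon-carbon double bond becomes a single bond; its fellow members are steps that start from two molecules, from a public data set, recomputed here. Of a structure only the changing bonds, and which of them have an atom in common, decide on membership; 10 non-hydrogen atoms is the largest member's size. Isobutene brings the C8-C7 double bond to the step, and hydroxymethylhydrazine brings the two hydrogens that change partners: H4 on C4, which also bears a second hydrogen and the hydroxyl group, and H1 on N1, which is joined to the amino group and to C4. The H4-C4 bond breaks, and the C8-H4 bond forms at the carbon with the two methyl groups. The H1-N1 bond breaks, and the C7-H1 bond forms at the methylene end. At the saddle point the reacting atoms form a ring of six atoms: C8, C7, H1, N1, C4 and H4. C8-C7 drops to a single bond, and C4-N1 rises to a double bond. The products are isobutane, in which C8 now bears the former H4 and C7 bears the former H1, and a molecule in which N1 bears no hydrogen and C4 bears one. In this class two molecules meet at the saddle point; its barriers here are measured from the separated molecules, at B3LYP-D3(BJ)/def2-SVP, gas phase, on that level's own geometries and harmonic frequencies. To the electronic barrier is added the change in zero-point energy, the energy that a molecule's vibrations keep even at absolute zero. This step's barrier goes from 32.6 kcal/mol in electronic energy to 29.1 kcal/mol with zero-point energy: by -3.5 kcal/mol. 51 of this class's steps give a median correction of -3.2 kcal/mol; their middle four fifths span -3.7 kcal/mol to -2.8 kcal/mol; the step told here lies inside that range. For a further step of the class: its electronic barrier less 3.2 kcal/mol, margin 0.5 kcal/mol: enough in at least four of five counted steps. Here: 32.6 kcal/mol less 3.2 kcal/mol leaves 29.4 kcal/mol, against 29.1 kcal/mol computed: 0.3 kcal/mol apart, inside the margin. B3LYP-D3(BJ)/def2-SVP puts this step's electronic barrier too low: on the same geometries ωB97M-V/def2-TZVP gives 44.8 kcal/mol.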